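In `C[SiH:4](C)[C@@H:2]1[CH:7]=[CH:3][CH:8]=[C:1]1CC#N` the dimethylsilyl group sits on the ring carbon C2, which also carries one hydrogen, and the neighbouring ring carbon C1 bears the cyanomethyl group. The ring of this molecule holds five carbon atoms. C1 is joined to C8 by a double bond, C7 is joined to C3 by a second one, and C2 is joined to both C1 and C7. The step as drawn is `C[SiH:4](C)[C@@H:2]1[CH:7]=[CH:3][CH:8]=[C:1]1CC#N>>C[SiH:4](C)[C@:1]1(CC#N)[CH:2]=[CH:7][CH:3]=[CH:8]1`. The step drawn here, read from left to right, is a [1,5]-sigmatropic shift of a silyl group around a cyclopentadiene ring. Si4-C1 forms and Si4-C2 breaks. C2-C7 and C8-C3 each rise to a double bond, while C1-C8 and C3-C7 each drop to a single bond. On the right of the arrow, C1 carries both the silyl group and the cyanomethyl group, and C2 carries one hydrogen.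

From these structures one would expect silicon to slide over the ring edge while partly bonded to both C1 and C2. The forecaster reasoned that silicon would bridge the two carbons comfortably through long soft bonds. The diene part of the ring should accommodate the shift with little distortion, since its pi system would merely reorganize. The forecaster argued that the two methyl groups on silicon would leave the electronic picture unchanged. It reasoned that the cyanomethyl group on C1 should add slightly to the barrier, and that the migration should stay facile. The forecaster pictured silicon moving as a unit through a single bridged saddle. Both partial bonds should then develop and recede simultaneously, so neither bond change should lead. The transition state should lie close to the midway point, and the path should run in one smooth stage.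

For the path itself, the level is B3LYP-D3(BJ)/def2-SVP in the gas phase and the energies are given in electronic energy, unless something else is named; a barrier is counted from the minimum at the reactant end of the path. By bond order is meant the Wiberg bond order in the IAO basis, by charge the IAO charge. The two bonds to follow are Si4-C1 and Si4-C2. 2% into the stretch of the path in which the bonds change, the electronic energy at B3LYP-D3(BJ)/def2-SVP in the gas phase stands at 3.9 kcal/mol above the minimum at the reactant end of the path; Si4-C1 is 2.66 Å long (bond order 0.06), Si4-C2 is 1.97 Å long (0.72).

Where does the transition state lie? The transition state comes at 55% of the stretch of the path in which the bonds change. The blind forecast that the transition state would be central holds: judged by how far the bond changes have come, the transition state is central. Do Si4-C2 and Si4-C1 change together or one after the other? Si4-C2 is half changed at 54% of the stretch of the path in which the bonds change, and Si4-C1 is half changed at 55% of that stretch. Si4-C2 and Si4-C1 are about equally far along at the transition state. On the sequence of the two bonds to silicon, the blind forecast that the two bonds would change together along the path holds: along the path Si4-C2 and Si4-C1 change together. The forecast that the path would run in one stage holds: along the path the bonds change in one stage.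

At the transition state, attention returns to Si4: 55% into the stretch of the path in which the bonds change, the electronic energy at B3LYP-D3(BJ)/def2-SVP in the gas phase stands at 14.8 kcal/mol above the minimum at the reactant end of the path; Si4-C1 is 2.21 Å long (bond order 0.39), Si4-C2 is 2.21 Å long (0.38). The point at 55% of that stretch is not the path's end: its energy stands 11.7 kcal/mol above the minimum at the product end of the path. The step has a 3.1 kcal/mol reaction energy in electronic energy between the minima at the two ends of the path at B3LYP-D3(BJ)/def2-SVP in the gas phase.

How high is the barrier? The calculation gives a barrier in electronic energy above the minimum at the reactant end of the path at B3LYP-D3(BJ)/def2-SVP in the gas phase that comes to 14.8 kcal/mol. Beside it stands a barrier in electronic energy above the minimum at the reactant end of the path at ωB97M-V/def2-TZVP//B3LYP-D3(BJ)/def2-SVP in the gas phase that comes to 13.6 kcal/mol. The blind forecast of 14.0 kcal/mol for the barrier in electronic energy above the minimum at the reactant end of the path at B3LYP-D3(BJ)/def2-SVP in the gas phase lies 0.8 kcal/mol under the calculated value and counts as a hit.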